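The bonds on the board today come from this drawing: `N#CC[S:5](=O)CC#N.FC(F)(F)[C:2](=[O:3])[O:4][OH:1]>>N#CC[S:5](=O)(CC#N)=[O:1].FC(F)(F)[C:2]([OH:3])=[O:4]`. Two bonds form, S5-O1 and H1-O3, and two break, O1-H1 and O1-O4. Let us read the atoms. S5 carries one oxygen and two methylene groups, each with a cyano group at its end. O1 is the outer oxygen of the peroxy unit and holds H1; O4 joins it to C2, which also bears O3 and the trifluoromethyl group. O1 moves over to S5, and H1 moves over to O3. In the product acid, as drawn, O4-C2 rises to a double bond and C2-O3 drops to a single bond.

As drawn, from left to right, this step is an oxidation of a sulfoxide to a sulfone by a peracid. The barrier is computed for the neutral sulfoxide and the neutral peracid in the gas phase, so it gives no rate, and this step alone does not show how a sulfoxide compares with its sulfide.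

Our questions go on the board now. How high is the saddle point between these two ends? From which point do we count it? What becomes of the number when the geometries stay and the level of theory changes? And where does the step lead?

Before we write an energy, we fix our terms: unless something else is named, barriers are counted from the separated molecules and given in electronic energy, in the gas phase, at ωB97M-V/def2-TZVP//B3LYP-D3(BJ)/def2-SVP. The calculation gives a 19.8 kcal/mol barrier in electronic energy above the separated molecules at ωB97M-V/def2-TZVP//B3LYP-D3(BJ)/def2-SVP in the gas phase.

Now the starting point. The two partners also form a complex, a minimum at the reactant end of the path. From that minimum, the same saddle point has a 26.7 kcal/mol barrier in electronic energy above the complex of the two partners at ωB97M-V/def2-TZVP//B3LYP-D3(BJ)/def2-SVP in the gas phase. How far apart do the two zeros lie? Counted from the complex of the two partners the barrier in electronic energy at B3LYP-D3(BJ)/def2-SVP in the gas phase is 10.5 kcal/mol higher than counted from the separated molecules. One caution: in a basis of this size each partner borrows the other's basis functions once the two are close, which lowers the complex and the transition state by a few kcal/mol against the separated molecules (basis-set superposition).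

Next we keep the geometries as they are and change the level of theory. Side by side, the barrier in electronic energy above the separated molecules in the gas phase, always with the saddle point and the minima on both sides as optimised at B3LYP-D3(BJ)/def2-SVP, comes to 8.5 kcal/mol at B3LYP-D3(BJ)/def2-SVP, 7.8 kcal/mol at B3LYP-D3(BJ)/6-31G(d), 11.6 kcal/mol at PBE0-D3(BJ)/def2-SVP, 12.1 kcal/mol at PBE0-D3(BJ)/def2-TZVP and 19.8 kcal/mol at ωB97M-V/def2-TZVP. Let us take the shifts one at a time. With B3LYP-D3(BJ)/def2-SVP as the reference, B3LYP-D3(BJ)/6-31G(d)//B3LYP-D3(BJ)/def2-SVP moves the barrier, counted from the separated molecules, by no more than 0.7 kcal/mol, in electronic energy in the gas phase: the two values count as about the same. Moving to the other functional, with B3LYP-D3(BJ)/def2-SVP as the reference, PBE0-D3(BJ)/def2-SVP//B3LYP-D3(BJ)/def2-SVP gives a barrier, counted from the separated molecules, that is 3.1 kcal/mol higher, in electronic energy in the gas phase. Staying with that functional on the other basis, with B3LYP-D3(BJ)/def2-SVP as the reference, PBE0-D3(BJ)/def2-TZVP//B3LYP-D3(BJ)/def2-SVP gives a barrier, counted from the separated molecules, that is 3.6 kcal/mol higher, in electronic energy in the gas phase.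

Last, we turn to the two ends of the path. We write down a reaction energy that comes to -59.2 kcal/mol in electronic energy between the minima at the two ends of the path at B3LYP-D3(BJ)/def2-SVP in the gas phase. We add a reaction energy that comes to -73.9 kcal/mol in electronic energy between the minima at the two ends of the path at ωB97M-V/def2-TZVP//B3LYP-D3(BJ)/def2-SVP in the gas phase.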